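`FC(F)(F)[C:5]([CH:2]=[CH2:1])=[CH2:3].O=C[C:9](Br)=[CH2:8]`

Ring where everything happens: six atoms at the transition state, C1, C2, C5, C3, C9 and C8 going round the loop, with the diene s-cis and the approach endo. Four of those atoms come from the diene, `FC(F)(F)[C:5]([CH:2]=[CH2:1])=[CH2:3]`. C1 and C3 are its two methylene ends. C2 and C5 are its two inner carbons: C2 carries one hydrogen, and C5 carries the trifluoromethyl group. The other two ring atoms come from the alkene, `O=C[C:9](Br)=[CH2:8]`. Its C8 is a plain methylene end, and its C9 carries both the bromine and the aldehyde group, so both substituents sit on one reacting carbon.

Whole reaction, for reference: `FC(F)(F)[C:5]([CH:2]=[CH2:1])=[CH2:3].O=C[C:9](Br)=[CH2:8]>>O=C[C@@:9]1(Br)[CH2:3][C:5](C(F)(F)F)=[CH:2][CH2:1][CH2:8]1`.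

Two bonds form in the same step. C1-C8 forms between two methylene ends, and C3-C9 forms between the diene's other methylene end and the carbon bearing bromine and aldehyde. Inside the old diene, C2-C5 rises to a double bond, while C1-C2 and C5-C3 each drop to a single bond. On the alkene side, C8-C9 drops to a single bond.

The product is `O=C[C@:9]1(Br)[CH2:8][CH2:1][CH:2]=[C:5](C(F)(F)F)[CH2:3]1`, a cyclohexene with six carbons in its ring and one ring double bond. The trifluoromethyl group stays on C5, now an alkene carbon of the ring, and C2 keeps its hydrogen as the other alkene carbon. C3 is now a methylene bridging C5 and C9. C1 and C8 are adjacent methylenes linking C2 to C9. Bromine and the aldehyde group both stay on C9, which is the drawn stereocentre, with the aldehyde group outside the ring.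

A card of this reaction's class is counted over 43 reactions that we have computed ourselves, each with a path that joins its two ends; each is, as drawn, a Diels-Alder reaction; all of them are computed here along the path that puts the dienophile's carbonyl, cyano or nitro group endo (under the diene, towards its two inner carbons) and places the carbon that bears it 1,3 to the diene's substituted carbon on the new ring, and pair a 2-substituted open-chain diene with a 1,1-disubstituted alkene. At ωB97M-V/def2-TZVP//B3LYP-D3(BJ)/def2-SVP in the gas phase, all energies are electronic; a barrier counts from the separated molecules. The card's barriers have a median of 16.9 kcal/mol; eight of ten lie between 14.4 kcal/mol and 19.2 kcal/mol. How far such an estimate carries, the members show: left out in turn and given the median of the others, they are missed by 1.6 kcal/mol on the mean; for 63% of them the estimate lies within two kcal/mol. For this reaction the estimate, the median of the other members, is 17.0 kcal/mol. The barrier from the calculation itself is 15.1 kcal/mol. That lies inside the span of the card's middle eight tenths. At 1.9 kcal/mol too high, the estimate's miss is about as large as the card's mean error of 1.6 kcal/mol. At the saddle point, C1-C8 measures 1.98 Å to 2.11 Å in eight of ten of the card's reactions, 2.04 Å by the card's estimate and 2.06 Å in the calculation; C3-C9 measures 2.44 Å to 2.68 Å in eight of ten of the card's reactions, 2.54 Å by the card's estimate and 2.60 Å in the calculation. By how far its bonds have changed, this is an early transition state.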